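Question: which bonds change when the two molecules in `C[C:9]#[N+:5][S-:4].CO[C:6]1=[CH:1]CCCC1=O>>CO[C@@:6]12C(=O)CCC[C@@H:1]1[C:9](C)=[N:5][S:4]2` combine, and how high is the barrier of this step?

Start with the groups on the reacting atoms. In `C[C:9]#[N+:5][S-:4]` a methyl group stands on C9, C9 is triple-bonded to N5, and N5 carries S4 at the end of the chain. The formal positive charge stands on N5 and the formal negative charge on S4. In `CO[C:6]1=[CH:1]CCCC1=O` a six-membered carbon ring holds a ketone. C6 bears a methoxy group and is bonded to the carbonyl carbon. C6 is also double-bonded to C1, and three methylene groups close the ring between C1 and the carbonyl carbon. C6 carries no hydrogen, whereas C1 carries one, so the two ends of this double bond differ.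

The chain has two ends as well, C9 and S4. Each end can bond to either alkene carbon, which leaves two ways of joining the molecules. The product `CO[C@:6]12[S:4][N:5]=[C:9](C)[C@H:1]1CCCC2=O` has C9 bonded to C1 and S4 bonded to C6.

Two bonds form, C9-C1 and S4-C6, and no bond breaks. C1-C6 drops to a single bond. C9-N5 goes from a triple to a double bond. Both formal charges are gone in the product as drawn. Around the new ring lie five atoms: C1, C6, S4, N5 and C9. The six-membered carbon ring stays, so the product has two fused rings, and C1 and C6 belong to both. C6 now has four neighbours: the methoxy oxygen, the carbonyl carbon, C1 and S4. C1 has its hydrogen, C6, C9 and a ring methylene group. All of these changes belong to the same step, and what remains is the height of its barrier.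

No structure was relaxed in a solvent: each number there rests on single points at the gas-phase geometries and is set against the gas phase; energies are electronic, at B3LYP-D3(BJ)/def2-SVP, the barrier counted from the complex of the two partners; 0.5 kcal/mol or less counts as about the same. The calculation finds a barrier of 8.2 kcal/mol in the gas phase. In acetonitrile the conductor-like model raises the barrier by 1.1 kcal/mol and SMD raises it by 1.6 kcal/mol. In toluene the conductor-like model raises the barrier by 0.5 kcal/mol and SMD raises it by 1.2 kcal/mol: the first counts as about the same as in the gas phase. Acetonitrile leaves the barrier 0.6 kcal/mol above where toluene leaves it, both in the conductor-like model. The methoxy group on C6 and the methyl group on C9 stay in place in the step as drawn. Charges are IAO charges. As drawn, the labelled atoms are C9, N5 and S4 of the chain and C1 and C6 of the ring alkene: C9-C1 and S4-C6 form, C9-N5 goes from a triple to a double bond, and C1-C6 drops to a single bond. At the transition state the labelled atoms bear about as much charge, signs aside, as at the reactant end of the path. Take 100 steps computed alike whose labelled atoms bear about as much charge, signs aside, at the transition state: acetonitrile in the conductor-like model lowers the barrier in 48 of them, leaves it about the same in 35 and raises it in 17; this step is among the 17 with the higher barrier; in SMD acetonitrile raises this step's barrier.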